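`[H]/[N:3]=[N+:8](/C(O)(O)O)[CH2-:9].C[CH3:7]`

Notes to self on this one. The three-atom chain C9, N8, N3 is what to look at: N8 in the middle carries a carbon with three hydroxyl groups and the formal plus charge, C9 at one end is a methylene group with the formal minus charge, and N3 at the other end carries one hydrogen and a double bond to N8. The two charges cancel, so that molecule is neutral overall. The partner is ethane, where C7 bears a methyl group and, among its hydrogens, H7, the one that reacts. Ethane brings neither a charge nor a multiple bond. The step as drawn: `[H]/[N:3]=[N+:8](/C(O)(O)O)[CH2-:9].C[CH3:7]>>C[CH2:7][CH2:9][N:8](C(O)(O)O)[NH2:3]`. In this step a carbon-carbon bond forms, a hydrogen-nitrogen bond forms, a carbon-hydrogen bond breaks and a nitrogen-nitrogen double bond becomes a single bond; the steps of its class, steps that start from two molecules, taken from a public data set and computed anew, all share this pattern of bonds between the same elements. Of a structure only the changing bonds, and which of them have an atom in common, decide on membership; 9 non-hydrogen atoms is the largest member's size. Now the atoms, one bond at a time. The two ends of the chain take up the two ends of the C7-H7 bond. C7-H7 breaks. C9-C7 forms, joining the methylene end to the ethane carbon. N3-H7 forms at the other end of the chain. N8-N3 drops to a single bond. At the saddle point the reacting atoms form a ring of five atoms: C7, H7, N3, N8 and C9. The product carries no formal charges: N3 is now an amino group with two hydrogens, and N8 bears a propyl chain, in which C9 and C7 are neighbouring methylene groups. In this class two molecules meet at the saddle point; its barriers here are measured from the separated molecules, at B3LYP-D3(BJ)/def2-SVP, on that level's own geometries and harmonic frequencies, each gas ideal at 1 atm, 298.15 K. Zero-point energy, thermal enthalpy and entropy all change on the way up; the first two changes, and minus the temperature times the third, make the electronic barrier a free energy of activation. This step's barrier goes from 38.1 kcal/mol in electronic energy to 47.4 kcal/mol in free energy: by +9.3 kcal/mol. +10.7 kcal/mol is the entropy term by itself: where two molecules moved and turned freely, one unit does so at the saddle point, and the rest has become vibration. Counted over 36 of the class's steps, the correction has a median of +9.2 kcal/mol; the middle four fifths reach from +8.4 kcal/mol to +10.7 kcal/mol; the step told here lies inside that range. Adding 9.2 kcal/mol to the electronic barrier of each of these steps gave the one in free energy to within 1.5 kcal/mol in at least four cases in five: the margin to keep. This step's own sum, 47.3 kcal/mol, misses the computed 47.4 kcal/mol by 0.1 kcal/mol: inside the margin.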